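Question: what does the step `C[c:3]1[n:4][c:5](C)[n:2](O)[cH:7]1>>C[C:3]1(/[CH:7]=[N:2]/O)[N:4]=[C:5]1C` do to its atoms, and what barrier does the calculation give for it? By its class are meant the steps of two public data sets, computed anew, that share its pattern of bonds formed, broken and changed in order between the same elements.

In the reactant `C[c:3]1[n:4][c:5](C)[n:2](O)[cH:7]1`, a five-membered imidazole ring, a methyl group stands on C3 and another on C5. Neither of these two carbons bears a hydrogen, and C7 is the one ring carbon that does. N2 is bonded to C5, to C7 and to the oxygen of a hydroxyl group. N4 bears no hydrogen and no other group, and its two bonds in the ring go to C3 and C5. The ring runs from C3 through N4, C5, N2 and C7 and back to C3. C3 and C5 are therefore both bonded to N4 and not to each other.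

The new bond C5-C3 forms across N4. N2-C5 breaks, and the imidazole ring opens there. C3-C7 drops to a single bond, and C3-N4 drops to a single bond. N2-C7 rises to a double bond, and C5-N4 rises to a double bond. No hydrogen changes its place in the step, and the hydroxyl group stays on N2.

The product `C[C:3]1(/[CH:7]=[N:2]/O)[N:4]=[C:5]1C` holds a new three-membered azirine ring made of C3, N4 and C5. C3 now bears its methyl group and an oxime side chain that runs through C7 to N2. C5 bears its methyl group and the ring double bond to N4.

Gas phase, electronic energies, barriers from the minimum at the reactant end of the path; the geometries come from B3LYP-D3(BJ)/def2-SVP. From M06-2X/def2-TZVP to ωB97M-V/def2-TZVP this step's barrier goes from 90.5 kcal/mol to 88.9 kcal/mol: by -1.6 kcal/mol. Its class, 52 steps computed alike, has a median of -1.0 kcal/mol for that change, with eight of ten from -1.5 kcal/mol to -0.6 kcal/mol: this step lies under the lower end of that span. A next step of this class computed alike: its barrier at M06-2X/def2-TZVP plus the class's median, give or take 0.5 kcal/mol, is what to expect at ωB97M-V/def2-TZVP: it held in eight of ten or more of these steps. On this step itself 90.5 kcal/mol with the median added gives 89.5 kcal/mol, 0.6 kcal/mol from the 88.9 kcal/mol at ωB97M-V/def2-TZVP: outside that allowance; taken as it is, the barrier at M06-2X/def2-TZVP misses that at ωB97M-V/def2-TZVP by 1.6 kcal/mol; this step is itself among the 52 steps counted.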